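The reacting atoms lie in two small molecules, drawn with their labels in `C[CH2:8][C:9](=O)O.N/[CH:6]=[CH:2]\O>>C[CH2:8][CH:6](N)[CH:2](O)[C:9](=O)O`. C8 is a methylene carbon that carries a methyl group and is bonded to C9, the carbon of the carboxyl group. C6 and C2 are joined by a double bond; C6 carries an amino group, C2 a hydroxyl group, and each of the two also carries one hydrogen. In the product C8 is bonded to C6 and C9 to C2, so C8-C6 and C9-C2 form, C8-C9 breaks and C2-C6 drops to a single bond. The carboxyl group thus ends on C2, and C8, with its methyl group, ends on C6. At the saddle point the reacting atoms C8, C9, C2 and C6 form a ring of four atoms. The saddle point and the minima on both sides were optimised at B3LYP-D3(BJ)/def2-SVP in the gas phase, and every other level here is a single point on those geometries. Two further levels enter, B3LYP/def2-SVP and ωB97M-V/def2-TZVP. How high does this saddle point lie above the separated molecules at each of the three levels? By how much does the barrier differ from one level to another, with the structures left as they are? What follows is electronic energy at B3LYP-D3(BJ)/def2-SVP in the gas phase wherever nothing else is named, with each barrier counted from the separated molecules. Take first the level on the same basis set. In electronic energy in the gas phase, the change from B3LYP-D3(BJ)/def2-SVP to B3LYP/def2-SVP//B3LYP-D3(BJ)/def2-SVP raises the barrier, counted from the separated molecules, by 7.5 kcal/mol. Then comes the level with a different functional and a different basis set. In electronic energy in the gas phase, the change from B3LYP-D3(BJ)/def2-SVP to ωB97M-V/def2-TZVP//B3LYP-D3(BJ)/def2-SVP raises the barrier, counted from the separated molecules, by 4.6 kcal/mol. Now the barriers themselves, in the same order, with the level of the geometry at the head. Keeping the structures of the saddle point and of the minima on both sides as B3LYP-D3(BJ)/def2-SVP gave them, the barrier in electronic energy above the separated molecules in the gas phase is 51.7 kcal/mol at B3LYP-D3(BJ)/def2-SVP, 59.2 kcal/mol at B3LYP/def2-SVP and 56.3 kcal/mol at ωB97M-V/def2-TZVP.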